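The cyclopentyl member: `C[c:1]1[n:3][n:2](C2CCCC2)[c:9](=O)[o:7]1>>C[C:1]#[N+:3][N-:2]C1CCCC1.O=[C:9]=[O:7]`

The 4-chlorophenyl member: `C[c:1]1[n:3][n:2](-c2ccc(Cl)cc2)[c:9](=O)[o:7]1>>C[C:1]#[N+:3][N-:2]c1ccc(Cl)cc1.O=[C:9]=[O:7]`

The two reactions drawn here belong to one class: read from left to right, each is a loss of carbon dioxide from a 1,3,4-oxadiazol-2(3H)-one to a nitrile imine.

Same in both: the five-membered ring and the methyl group on it. Going round the ring: C1 carries the methyl group and is bonded to N3; N3 is bonded to N2; N2 is bonded to C9, the carbonyl carbon with its exocyclic oxygen; C9 is bonded to O7; and O7 closes the ring back to C1. Two bonds break, C1-O7 and N2-C9, and no new bond forms between separate atoms. Those two breaks release C9, O7 and the carbonyl oxygen as one molecule, carbon dioxide. C9-O7 rises to a double bond. C1-N3 is drawn as a triple bond on the product side.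

The one group that changes is the group on N2: a cyclopentyl ring in the cyclopentyl member, a 4-chlorophenyl ring in the 4-chlorophenyl member. It sits directly on a reacting atom, at one end of the breaking N2-C9 bond.

Besides carbon dioxide, each member gives its nitrile imine: the methyl group on C1, a formal positive charge on N3, a formal negative charge on N2, and the varied group still attached to N2.

The level B3LYP-D3(BJ)/def2-SVP and the gas phase hold for every barrier here; gaps of 1.0 kcal/mol or less are left uncalled; a barrier means, for both members, the height above the reactant at its lowest located minimum; the geometries come from B3LYP-D3(BJ)/def2-SVP for both kinds of energy, the harmonic frequencies from the same level; for the free energies every molecule counts as an ideal gas at 1 atm and 298.15 K.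

In electronic energy, the cyclopentyl member has a barrier of 55.4 kcal/mol and the 4-chlorophenyl member one of 54.1 kcal/mol: the 4-chlorophenyl member has the lower one, by 1.3 kcal/mol.

The barriers in free energy are 49.7 kcal/mol for the cyclopentyl member and 48.2 kcal/mol for the 4-chlorophenyl member; the gap is 1.5 kcal/mol, and the lower barrier is the 4-chlorophenyl member's.

Between electronic energy and free energy the two barriers move by -5.7 kcal/mol (the cyclopentyl member) and -5.9 kcal/mol (the 4-chlorophenyl member); taken as the 4-chlorophenyl member's barrier less the cyclopentyl member's, the gap is -1.3 kcal/mol in electronic energy and -1.5 kcal/mol in free energy, a move of 0.2 kcal/mol.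

With 86 pairs of 41 reactions of this class counted, the median size of a barrier's move is 5.6 kcal/mol, that of a gap's move 0.5 kcal/mol; 1.2 kcal/mol or less holds for eight of ten gaps; 29 of the pairs have a gap that is called in electronic energy: in free energy the order is kept in 28 of these, turned round in none and too close to call in 1; this pair is one of those counted.

Where a further pair of the class comes in, the gap in free energy is usually found within 1.2 kcal/mol of the gap in electronic energy; a barrier by itself moves by 5.6 kcal/mol in the median, at least twice as far as a gap (0.5 kcal/mol); how true the harmonic treatment is lies outside these numbers.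

This pair's gap moves by 0.2 kcal/mol, within the 1.2 kcal/mol that eight of ten keep; the 4-chlorophenyl member has the lower barrier in electronic energy and in free energy alike: the order holds.

How often such an estimate holds was counted on some computed cases of the class; for further cases it may hold less often.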